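`C[Si](C)(C)[c:7]1[cH:9][cH:6]oc(=O)[cH:2]1.FC(F)[C:1]#[CH:8]`

What has to be made and what has to be broken among C1, C2, C6, C7, C8 and C9 in `C[Si](C)(C)[c:7]1[cH:9][cH:6]oc(=O)[cH:2]1.FC(F)[C:1]#[CH:8]>>C[Si](C)(C)[C:7]1=[CH:9][C@H:6]2OC(=O)[C@@H:2]1[C:1](C(F)F)=[CH:8]2`?

As drawn, from left to right, this step is a Diels-Alder reaction of a 2-pyrone with an alkyne.

What are the two molecules? The pyrone `C[Si](C)(C)[c:7]1[cH:9][cH:6]oc(=O)[cH:2]1` is a six-membered ring of five carbons and one oxygen. C2, C7, C9 and C6 stand in a row, and the carbonyl carbon and the ring oxygen link C2 back to C6, the carbonyl carbon on C2 and the oxygen on C6. The alkyne `[CH:8]#[C:1]C(F)F` has a triple bond between C1 and C8.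

What sits at the reacting atoms? C2, C9 and C6 each bear one hydrogen, and C7 bears the trimethylsilyl group. At the alkyne, C8 is the terminal carbon with its hydrogen, and C1 bears the difluoromethyl group.

Which bonds are made and broken? Two bonds form, C2-C1 and C6-C8. No bond breaks, and the ring oxygen keeps both of its bonds to carbon.

Which bonds change their order? C7-C9 rises to a double bond. C2-C7 and C9-C6 each drop to a single bond. The triple bond C1-C8 becomes a double bond.

What is new in the product `C[Si](C)(C)[C:7]1=[CH:9][C@@H:6]2[CH:8]=[C:1](C(F)F)[C@H:2]1C(=O)O2`? A new six-membered carbon ring runs through C2, C7, C9, C6, C8 and C1, and the ester link of carbonyl carbon and oxygen now spans C2 and C6 as a bridge. C2 and C6 each bear one hydrogen and three other bonds, all of them single.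

Both barriers are electronic energies in the gas phase, counted from the separated molecules, on geometries from B3LYP-D3(BJ)/def2-SVP.

This step's barrier reads 12.4 kcal/mol at B3LYP-D3(BJ)/def2-SVP and 17.7 kcal/mol at B3LYP-D3(BJ)/def2-TZVP, a move by +5.3 kcal/mol.

Of its class 163 steps are computed alike: for them that move has a median of +3.7 kcal/mol, and eight of ten lie between +2.9 kcal/mol and +4.6 kcal/mol: this step lies over the upper end of that span.

In eight of ten or more of these steps the class's median, added to the barrier at B3LYP-D3(BJ)/def2-SVP, gave the barrier at B3LYP-D3(BJ)/def2-TZVP to within 0.9 kcal/mol: on a next step of the class computed alike allow for that much.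

For this step the sum is 16.1 kcal/mol and the barrier at B3LYP-D3(BJ)/def2-TZVP 17.7 kcal/mol: 1.6 kcal/mol apart, outside the allowance; without the median added the miss is 5.3 kcal/mol; this step is itself among the 163 steps counted.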